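Exam question: for the step `[CH:1]#[N+:5][CH2-:4].C[C:7]#[C:9]C1OCCO1>>C[C:7]1=[C:9](C2OCCO2)[CH:1]=[N:5][CH2:4]1`, which bonds form, how far have they come at the transition state, how high is the barrier and where does the step end?

Partner A is `[CH:1]#[N+:5][CH2-:4]`, which bears C1, C4 and N5, and partner B is `C[C:7]#[C:9]C1OCCO1`, which bears C7 and C9. In partner A, C1 carries one hydrogen and is triple-bonded to N5, and N5 is joined to the methylene carbon C4. N5 bears a formal positive charge and C4 a formal negative charge. In partner B, C7 carries a methyl group and C9 carries an acetal ring. That ring has five members, two of them oxygen.

Two bonds form, C1-C9 and C4-C7. The triple bond C9-C7 of partner B is drawn as a double bond in the product, and so is the triple bond C1-N5 of partner A. The product holds a new five-membered ring.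

As drawn, from left to right, this step is a 1,3-dipolar cycloaddition of a nitrile ylide to an alkyne.

The forecaster reasoned that partner A was high in energy. It reasoned that mixing of the filled orbital of partner A with the empty orbital of partner B would set the height of the barrier. The forecaster thought that C4 was the most nucleophilic end of partner A (probably a mistake, as in a simple nitrile ylide that end is usually the nitrile carbon, C1), so it expected C4 to engage C7 first. The forecaster assumed that the acetal on C9 pulled weakly on electrons. It expected C4-C7 to be the shorter and further developed bond at the transition state, while C1-C9 would lag behind.

What does the saddle point look like? The calculation finds C1-C9 at 2.38 Å and C4-C7 at 2.54 Å at the transition state. On the bond C1-C9, the forecast of 2.55 Å for C1-C9 is 0.17 Å longer than the calculated value. The forecast of 2.25 Å for C4-C7 is 0.29 Å shorter than the calculated value. The saddle point has a single imaginary frequency of 362i cm-1.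

How far have the bonds come there? The bond orders are of Wiberg's kind, in the IAO basis and the charges are IAO charges, at B3LYP-D3(BJ)/def2-SVP. The same structure carries C1-C9 with a bond order of 0.21 at the transition state and C4-C7 with a bond order of 0.19. Within the partners, it carries C9-C7 with a bond order of 2.57 and N5-C4 with a bond order of 1.48. On average the two forming bonds stand at 19% of their change in bond order. The blind forecast that C4-C7 would be further along than C1-C9 at the transition state does not hold: at the transition state, C1-C9 and C4-C7 are about equally far along. The transition state is early, and along the path the bonds change in one stage.

Which partner gives electrons? Partner A has given up 0.10 e of charge at the transition state, and partner B has taken up 0.10 e of charge at the transition state.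

How high is the climb to that point? What follows is electronic energy at ωB97X-D/def2-TZVP on geometries from B3LYP-D3(BJ)/def2-SVP in the gas phase wherever nothing else is named, with each barrier counted from the complex of the two partners. The calculation gives a barrier of 13.9 kcal/mol in electronic energy above the complex of the two partners at ωB97X-D/def2-TZVP//B3LYP-D3(BJ)/def2-SVP in the gas phase. On the height, the blind forecast of 8.0 kcal/mol for the barrier in electronic energy above the complex of the two partners at ωB97X-D/def2-TZVP//B3LYP-D3(BJ)/def2-SVP in the gas phase lies 5.9 kcal/mol under the calculated value. The step ends with a -92.0 kcal/mol reaction energy in electronic energy between the minima at the two ends of the path at ωB97X-D/def2-TZVP//B3LYP-D3(BJ)/def2-SVP in the gas phase.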